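A: The step as drawn is `COC(=O)[C:1]1=[C:8](C=O)[C@@H:7]2O[C@H:5]1[CH:3]=[CH:9]2>>COC(=O)[C:1]#[C:8]C=O.o1[cH:7][cH:9][cH:3][cH:5]1`. C1 carries the ester group and C8 carries the formyl group, so each end of the double bond C1-C8 has a carbonyl group attached directly. Next to them stand C5 and C7, the two bridgehead carbons, each bonded to the bridging oxygen and each bearing one hydrogen.

B: What else is attached to C5 and C7?

A: C5 links to C3 and C7 links to C9, and C3 and C9 are joined by the other double bond, each with one hydrogen. The skeleton is a six-membered carbon ring, C1, C8, C7, C9, C3 and C5, spanned by one oxygen between C5 and C7. That oxygen closes two five-membered rings, one through C3 and C9 and one through C1 and C8.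

B: Which bonds have to go to reach the two products?

A: C7-C8 and C5-C1 break. These are the two single bonds from the bridgehead carbons to the carbons that bear the carbonyl groups. One fragment holds C1 and C8 with the ester and formyl groups, the alkyne `COC(=O)C#CC=O`. The other holds C3, C5, C7, C9 and the oxygen, which is furan, `c1ccoc1`.

B: And the bonds that stay among those atoms?

A: C1-C8 rises to a triple bond. In the five-membered ring, C7-C9 and C3-C5 gain double-bond character, and C9-C3 drops to a single bond.

B: What becomes of the oxygen and the two carbonyl groups?

A: The oxygen keeps both its bonds, to C5 and C7, and ends as the ring oxygen of furan. The ester and formyl groups keep all their bonds as drawn and end on the two alkyne carbons.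

B: How high is the barrier for this cleavage?

A: Energies are electronic, at B3LYP-D3(BJ)/def2-SVP; the barrier is counted from the minimum at the reactant end of the path; each number in a solvent rests on single points at the gas-phase geometries and is set against the gas phase; 0.5 kcal/mol or less counts as about the same. The calculation gives a barrier of 33.8 kcal/mol in the gas phase.

B: In the conductor-like model acetonitrile lowers the barrier by 2.9 kcal/mol and toluene lowers it by 1.4 kcal/mol.

A: In SMD acetonitrile lowers the barrier by 2.4 kcal/mol and toluene lowers it by 1.0 kcal/mol.

B: Which of the two continuum models is used, the conductor-like one or SMD, moves the barrier by no more than 0.5 kcal/mol for either solvent.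

A: By charge is meant the IAO charge. The labelled atoms are the carbons C1, C8, C7, C9, C3 and C5 of the bicycle, and at them C7-C8 and C5-C1 break, C1-C8 rises to a triple bond, C7-C9 and C3-C5 gain double-bond character, and C9-C3 drops to a single bond.

B: Signs aside, the labelled atoms bear 0.12 e more charge at the transition state than at the reactant end of the path. In every 100 steps computed alike whose labelled atoms bear over 0.10 e more charge, signs aside, at the transition state, acetonitrile in the conductor-like model lowers the barrier in 62, raises it in 17 and leaves it about the same in 21: this step belongs to the 62 with the lower barrier; in SMD acetonitrile lowers this step's barrier. With the geometries unchanged, a better level, ωB97M-V/def2-TZVP, gives this step a gas-phase barrier of 41.2 kcal/mol.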